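What has to be known at the outset is where the frontier orbitals of the two molecules lie. Partner A is `[CH2-:2][N+:8]#[C:3]c1cccc(C#N)c1`, which bears C2, C3 and N8, and partner B is `C[C:6](=[O:5])C(F)(F)F`, which bears O5 and C6. Partner A has the HOMO of partner A at -5.9 eV at B3LYP-D3(BJ)/def2-SVP and the LUMO of partner A at -2.1 eV at B3LYP-D3(BJ)/def2-SVP. Partner B has the HOMO of partner B at -7.9 eV at B3LYP-D3(BJ)/def2-SVP and the LUMO of partner B at -1.7 eV at B3LYP-D3(BJ)/def2-SVP. Which pairing of a filled orbital with an empty one lies closer? The gap from the HOMO of partner A to the LUMO of partner B at B3LYP-D3(BJ)/def2-SVP, 4.2 eV, is smaller than the gap from the HOMO of partner B to the LUMO of partner A at B3LYP-D3(BJ)/def2-SVP, 5.7 eV.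

Orbital energies name no atoms. The atoms come from the reaction as drawn: `N#Cc1cccc([C:3]#[N+:8][CH2-:2])c1.C[C:6](C(F)(F)F)=[O:5]>>C[C@:6]1(C(F)(F)F)[C:3](c2cccc(C#N)c2)=[N:8][CH2:2][O:5]1`. The step drawn here, read from left to right, is a 1,3-dipolar cycloaddition of a nitrile ylide to a carbonyl group.

Now the drawing. C3 bears a benzene ring with a cyano group, N8 stands between C3 and C2, and C2 is a methylene end. C6 bears a methyl group and a trifluoromethyl group and is double-bonded to O5. Two bonds form, C3-C6 and C2-O5, while C6-O5 drops to a single bond and C3-N8 drops from a triple to a double bond. The product holds a five-membered ring. Do the two new bonds keep pace, or is one of them further on? And where on the path does the saddle point lie?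

Those questions need lengths and bond orders. The charges are IAO charges and the bond orders are of Wiberg's kind, in the IAO basis, at B3LYP-D3(BJ)/def2-SVP. The optimised saddle point has lengths of 2.18 Å for C3-C6 and 2.36 Å for C2-O5 at the transition state. Against these stand a C3-C6 distance of 1.55 Å at the product end of the path and a C2-O5 distance of 1.42 Å. What do the bond orders say of the two new bonds? C3-C6 is further along than C2-O5 at the transition state, because the bond order of C3-C6 at the transition state, 0.34, is larger than that of C2-O5, 0.16. In the calculation, C3-C6 has covered 30% of the way to its product bond order at the transition state, and C2-O5 has covered 15% of the way to its product bond order. Where does that place the saddle point? The two forming bonds have made 23% of their change in bond order on average, and the saddle point is early.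

Which way does charge travel between the partners? At the saddle point, partner A has given up 0.29 e of charge at the transition state, and partner B has taken up 0.29 e of charge at the transition state. O5 carries a charge of -0.39 e on O5 at the reactant end of the path and a charge of -0.48 e on O5 at the transition state.

What remains to be known is the energy, and for that a convention is needed: unless something else is named, an energy here is a free energy (harmonic, 1 atm) at PBE0-D3(BJ)/def2-TZVP on geometries from B3LYP-D3(BJ)/def2-SVP in the gas phase and a barrier is counted from the separated molecules. What does it cost to bend each partner into shape? Reaching the saddle point takes 9.3 kcal/mol of electronic energy to distort partner A into its transition-state shape at B3LYP-D3(BJ)/def2-SVP in the gas phase and 10.0 kcal/mol of electronic energy to distort partner B into its transition-state shape at B3LYP-D3(BJ)/def2-SVP in the gas phase. Against that cost stands an electronic interaction energy of -26.4 kcal/mol between the two distorted partners at the transition state at B3LYP-D3(BJ)/def2-SVP in the gas phase.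

How high is the barrier, then? The calculation gives a barrier of 10.6 kcal/mol at PBE0-D3(BJ)/def2-TZVP//B3LYP-D3(BJ)/def2-SVP in the gas phase, in free energy (harmonic, 1 atm), above the separated molecules. And where does the step end? It ends with a -41.4 kcal/mol reaction energy at PBE0-D3(BJ)/def2-TZVP//B3LYP-D3(BJ)/def2-SVP in the gas phase, in free energy (harmonic, 1 atm), between the separate, relaxed molecules of the two sides.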